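Which bonds have to be made and broken in `N#CC/[CH:7]=[S+:5]/[O-:4].CC(=O)[C:8]#[CH:6]>>CC(=O)[C:8]1=[CH:6][O:4][S:5][C@@H:7]1CC#N`, and how high is the barrier to that change?

The step drawn here, read from left to right, is a 1,3-dipolar cycloaddition of a sulfine (a thiocarbonyl oxide) to an alkyne. This sulfine has two forms, and this step starts from the one with the larger group on carbon across from the oxygen; its barrier and reaction energy count from that form alone.

Two bonds have to be made: C7-C8, joining the sulfine carbon to the alkyne carbon that bears the acetyl group, and O4-C6, joining the sulfine oxygen to the terminal alkyne carbon. No bond breaks outright as drawn; C7-S5 drops to a single bond and C8-C6 drops to a double bond. In the sulfine, S5 stands between C7 and O4, with a formal plus charge on S5 and a formal minus charge on O4. C7 carries one hydrogen and a cyanomethyl group, and C6 of the alkyne carries one hydrogen. The product is a five-membered ring of O4, S5, C7, C8 and C6, and it has no formal charges. C7 is a stereocentre in the product, and the drawing gives one configuration there.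

One level serves throughout, B3LYP-D3(BJ)/def2-SVP, and the energies are electronic; no structure was relaxed in a solvent model: each such model acts on the gas-phase geometries as they are; barriers are heights above the separated molecules. From the gas phase to a conductor-like polarizable continuum model of toluene this step's barrier goes from 3.1 kcal/mol to 5.7 kcal/mol; that makes a shift of +2.6 kcal/mol. Looking at all 695 counted steps of this class, this change of medium moves the barrier by +1.7 kcal/mol in the median; +0.9 kcal/mol to +2.3 kcal/mol covers eight of ten steps; this step, itself counted, lies above that span. Should a further step of the class come up, to get the barrier in the conductor-like model of toluene, add 1.7 kcal/mol to the one in the gas phase; the margin that goes with the estimate is 0.8 kcal/mol (so far does the span reach from its median); the margin is on the shift alone, not on how true the continuum model is. Taking this step as the case, 3.1 kcal/mol plus 1.7 kcal/mol is 4.8 kcal/mol, beside 5.7 kcal/mol computed in the conductor-like model of toluene; the gap, 0.9 kcal/mol, lies outside the margin; had nothing been added, 2.6 kcal/mol would lie between the two. A basis as small as def2-SVP describes oxidised sulfur poorly. With the geometries unchanged, a better level, ωB97M-V/def2-TZVP, gives this step a gas-phase barrier of 14.6 kcal/mol.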